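The forecaster could see the two drawn reactants, the two drawn products, and which bonds change between them; it could see no energy, no length and no geometry of the saddle point. The reactants are `C[C:8]#[N:7]` and `C=[C:4](C)[CH:9](C)[NH2:2]`, and the products are `[H]/[N:2]=[CH:9]/C` and `C=[C:4](C)/[C:8](C)=[N:7]\[H]`. Read off the drawings, C8-C4 forms and N7-H2 forms, while C4-C9 breaks and H2-N2 breaks. The reacting atoms H2, N2, C9, C4, C8 and N7 make up a ring of six at the transition state.

The forecaster reasoned that the bonds given up and the bonds won would balance closely. It thought that the conjugation in the larger product should add something on the product side. The forecaster concluded that the two sides should lie close in energy. From that balance it expected a central transition state, with C4-C9 clearly stretched and H2 placed between the two nitrogens. On the barrier, the forecaster argued that the nitrile would be a reluctant partner and that no charged intermediate could help. It reasoned that a carbon-carbon cleavage in a neutral ring should be costly, and it thought the methyl groups would give only mild relief.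

The energies are electronic energies at B3LYP-D3/TZVP in the gas phase, each side as the set optimised it, each molecule on its own: the energies and the saddle point come from the RGD1 data set, which assigned the saddle point to this reaction with a trained classifier and reports no path followed from it at a DFT level. Ours are the bond orders (Wiberg, IAO basis) and the IAO charges, at B3LYP-D3(BJ)/def2-SVP on the set's geometries.

The breaking carbon-carbon bond is the natural place to begin. The optimised saddle point has C4-C9 measuring 2.10 Å at the transition state, and the forecast of 2.10 Å for C4-C9 came out exactly right, which counts as a hit. Its bond order tells how much of it remains: the analysis finds a bond order of 0.41 for C4-C9. Next to it stands the new carbon-carbon bond, with C8-C4 measuring 1.73 Å and a bond order of 0.70 for C8-C4.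

Now the hydrogen. The structure shows H2-N2 measuring 1.10 Å and N7-H2 measuring 1.55 Å. On the new bond to N7, the forecast of 1.30 Å for N7-H2 came out 0.25 Å too short. The bond orders of the two bonds to H2 are a bond order of 0.67 for H2-N2 and a bond order of 0.23 for N7-H2.

How far has each bond come? For the two carbon-carbon bonds, C8-C4 has made 70% of its change in bond order, and C4-C9 has made 58% of its change in bond order. For the two bonds to hydrogen, H2-N2 has made 28% of its change in bond order, and N7-H2 has made 25% of its change in bond order. Setting carbon against hydrogen, C8-C4 is further along than H2-N2 at the transition state, and at the transition state, N7-H2 is less advanced than C4-C9. The two carbon-nitrogen bonds of the ring carry a bond order of 1.37 for C9-N2 at the transition state and a bond order of 2.22 for C8-N7. Over the whole ring, on average the four forming and breaking bonds stand at 45% of their change in bond order. The blind forecast that the transition state would be central holds: this is a central transition state.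

That leaves the energies. Between the two sides the calculation gives a reaction energy of 8.9 kcal/mol. At this level, the separate products lie further uphill than the forecast of two sides close in energy suggested. For the way back there is a reverse barrier of 52.3 kcal/mol above the separate products. In the forward direction the saddle point stands as a 61.2 kcal/mol barrier above the separate reactants, and the blind forecast of 45.0 kcal/mol for the barrier came out 16.2 kcal/mol too low. A second calculation, at the more reliable ωB97M-V/def2-TZVP//B3LYP-D3(BJ)/def2-SVP and with each molecule at its lowest located minimum, gives this step a forward barrier of 71.0 kcal/mol.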